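`C=CC[N:1]=[N+:8]=[N-:9].COC(=O)C[C:7]#[CH:6]>>C=CC[n:1]1[n:8][n:9][c:7](CC(=O)OC)[cH:6]1`

`C=CC[N:1]=[N+:8]=[N-:9].CC(=O)c1ccc([C:7]#[CH:6])cc1>>C=CC[n:1]1[n:8][n:9][c:7](-c2ccc(C(C)=O)cc2)[cH:6]1`

The two reactions shown share their class: either one, taken from left to right as drawn, is a 1,3-dipolar cycloaddition of an azide to an alkyne.

The (methoxycarbonyl)methyl member and the 4-acetylphenyl member have the same azide on the left-hand side: allyl azide, a chain of N1, N8 and N9 with the allyl group on N1. Beside it stands a terminal alkyne in each case, with its triple bond between C6, which bears the hydrogen, and C7. The right-hand side of each reaction is a single molecule, a triazole, in which N1, N8, N9, C7 and C6 make up a ring of five atoms. This ring holds two bonds that the left-hand side lacks: N1-C6 and N9-C7. Every pair of atoms bonded on the left-hand side remains bonded on the right-hand side. C6-C7, a triple bond in the alkyne, is a ring bond in the triazole, and N8-N9, a double bond in the azide as drawn, is a ring bond as well.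

The one group that is changed is the substituent on C7. In the (methoxycarbonyl)methyl member it is a methylene carbon carrying a methyl ester. In the 4-acetylphenyl member it is a benzene ring bonded to C7, with an acetyl group at the ring position opposite that bond. In both members the group stands directly on C7, an atom whose bonds change: on the alkyne carbon on the left-hand side, and on the ring carbon between N9 and C6 on the right-hand side. The ester and the acetyl group lie further off, beyond the methylene carbon and the benzene ring respectively.

Right-hand side less left-hand side, taken between the separate, relaxed molecules of the two sides: that is either member's reaction energy; the four numbers rest on the structures optimised at B3LYP-D3(BJ)/def2-SVP; only the level changes; the reaction energies stay electronic and in the gas phase; reaction energies are ranked with their signs, the more negative being the lower, and not ranked at 1.0 kcal/mol or less apart.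

Taken at B3LYP-D3(BJ)/def2-SVP, the reaction energy is -78.3 kcal/mol in the (methoxycarbonyl)methyl member's case and -76.7 kcal/mol in the 4-acetylphenyl member's; the (methoxycarbonyl)methyl member's reaction energy is the lower of the two, by 1.6 kcal/mol.

At ωB97M-V/def2-TZVP, -78.0 kcal/mol is computed as the reaction energy of the (methoxycarbonyl)methyl member, -76.4 kcal/mol as that of the 4-acetylphenyl member: the (methoxycarbonyl)methyl member is lower in reaction energy by 1.6 kcal/mol.

On paper, the 4-acetylphenyl member's reaction forwards and the (methoxycarbonyl)methyl member's backwards add up to an exchange, whose energy is the 4-acetylphenyl member's reaction energy less the (methoxycarbonyl)methyl member's.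

The (methoxycarbonyl)methyl member's reaction energy shifts by +0.3 kcal/mol between B3LYP-D3(BJ)/def2-SVP and ωB97M-V/def2-TZVP; the 4-acetylphenyl member's shifts by +0.3 kcal/mol: the difference stays at +1.6 kcal/mol, the same to the tenth.

For 697 counted pairs from 504 reactions of the class, a reaction energy shifts by 0.6 kcal/mol in the median, a difference by 0.4 kcal/mol (sizes only); eight in ten differences change by 0.8 kcal/mol at most; ranking is possible at B3LYP-D3(BJ)/def2-SVP for 438 pairs: at ωB97M-V/def2-TZVP the ranking comes out the same in 398, opposite in none, too close to call in 40; this pair was itself counted for the class.

For a pair of the class that was not counted, the difference at B3LYP-D3(BJ)/def2-SVP serves as the estimate at ωB97M-V/def2-TZVP, to within 0.8 kcal/mol eight times out of ten; in 398 of the 438 ranked pairs the lower member stays the same; one reaction energy alone shifts by 0.6 kcal/mol in the median, more than the 0.4 kcal/mol of a difference but short of double; agreement between the two settings is counted; the accuracy of either level is a separate matter.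

In this pair the difference is the same to the tenth at both settings, within the rule's 0.8 kcal/mol; the (methoxycarbonyl)methyl member stays the lower member, at B3LYP-D3(BJ)/def2-SVP and at ωB97M-V/def2-TZVP.

How often such an estimate holds was counted on some computed cases of the class; for further cases it may hold less often.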